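Look at the reaction as drawn: `C1N(C)CCN(C1)C(=O)[C@@H]1N(c2nc(n[c:7]([Cl:9])c2N1)SCCC)CC1CCCCC1.C1C[NH:8]CC1>>C1N(CCN(C1)C(=O)[C@@H]1N(c2c([c:7](nc(SCCC)n2)[NH+:8]2CCCC2)N1)CC1CCCCC1)C.[Cl-:9]`. What sits on C7? Chlorine, as Cl9, and C7 is a carbon of a six-membered ring that holds two nitrogens. One of those nitrogens is bonded to C7. The other neighbour of C7 is a ring carbon shared with a five-membered ring, and that carbon bears a ring nitrogen with a hydrogen on it. And N8? It is the nitrogen of the pyrrolidine, a five-membered ring, and it carries one hydrogen. In the product C7-N8 is a new bond and C7-Cl9 is lost. N8 keeps its hydrogen and bears a formal positive charge, and chloride stands alone as an anion.

The drawing shows an attack by a neutral amine at a chlorine-bearing heteroaryl carbon.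

Now the questions for you. How high is the barrier of this step? In which kind of energy? Counted from where? One saddle point can carry several numbers, so you must say which one you mean.

Here is the convention: the scale is gas-phase electronic energy, from the separate molecules, where nothing else is named. The neural network potential OrbMol v2 gave geometries and energies.

So how high? In the calculation the saddle point stands at a barrier of 16.9 kcal/mol above the separated molecules, in electronic energy. A single initial conformer lies behind the barrier.

Now go from bare electronic energy to free energy, with low modes treated after Grimme. What is that treatment? Each vibration's entropy lies between that of a harmonic oscillator and that of a free rotor, the softer the vibration the closer to the rotor, while zero-point energy and enthalpy stay harmonic. The barrier measured from the separate molecules goes up by 15.2 kcal/mol when free energy (298 K and 1 atm, Grimme's treatment of low modes) is used instead of electronic energy. The step then carries a barrier of 32.1 kcal/mol above the isolated molecules, in free energy.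

From where is the barrier counted? With two partners you have two zeros to choose from, the molecules apart or the pair they form. The electronic barrier is 8.3 kcal/mol higher from the complex of both partners than from the separated molecules. The calculation puts the saddle point at a barrier of 25.2 kcal/mol above the two partners' complex, in electronic energy. Its counterpart in the other kind of energy is a barrier of 26.7 kcal/mol above the complex of both partners, in free energy.

And where does the step lead? The step has a -22.0 kcal/mol reaction energy from start to end of the path, the products lying together as an ion pair (counted from the reactants' complex, not from the separate molecules), in electronic energy. The potential was trained to match ωB97M-V/def2-TZVPD. The energy of the saddle point was lowered by three tenths of a kcal/mol, to agree with DFT on similar steps.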